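A: On seeing `[H]/N=[C:4](\N)[C:2](=C)[CH2:3][O:7]O>>C=[C:2]=[CH2:3].[H]/N=[C:4](\N)[O:7]O`, the forecaster pictured C4 sliding from C2 over to O7 with C3 giving up O7 on the way. The amidine carbon would land on the peroxide oxygen, and allene would be left behind.

B: What sits where in the reactant?

A: C4 carries the two nitrogens and is bonded to C2. C2 carries a double bond to its methylene end and is bonded to C3. C3 carries O7, and O7 carries a further oxygen. In the allene, C3-C2 rises to a double bond.

B: What would the moving carbon have to pass through?

A: The forecaster reasoned that C4, C2, C3 and O7 would enclose a ring of four atoms at the transition state. It judged such a ring geometrically poor and electronically ill matched, and it expected a hard climb for that reason.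

B: Was any help expected from the groups on C4?

A: The forecaster thought the nitrogen lone pairs could ease the passage by stabilising partial positive character on C4. It also reasoned that the peroxide oxygen would be a reasonable acceptor.

B: And the pull from the products?

A: The forecaster expected little of it. It thought the new carbon-oxygen bond comparable in strength to the carbon-carbon bond lost, and it judged the allene a cumulene of high energy. The forecaster concluded with a single figure for the barrier.

B: What shape was expected at the saddle point?

A: The forecaster pictured C4-C2 and C4-O7 as about equally made there. It expected C4-C2 to be stretched past a normal single bond and C4-O7 to be drawn in toward its final length. The forecaster reasoned that C4-O7 would be a little further on, because oxygen was the smaller atom. The forecaster concluded that the transition state would sit central along the path, with no strong driving force to shift it.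

B: Then to the calculation. How high is the climb?

A: Barriers are counted from the minimum at the reactant end of the path; unless something else is named they are given in electronic energy, in the gas phase, at B3LYP-D3(BJ)/def2-SVP. The calculation gives a barrier in electronic energy above the minimum at the reactant end of the path at B3LYP-D3(BJ)/def2-SVP in the gas phase that comes to 88.2 kcal/mol. The blind forecast of 47.0 kcal/mol for the barrier in electronic energy above the minimum at the reactant end of the path at B3LYP-D3(BJ)/def2-SVP in the gas phase lies 41.2 kcal/mol under the calculated value.

B: And the two ends of the path?

A: The step comes with a 25.6 kcal/mol reaction energy in electronic energy between the minima at the two ends of the path at B3LYP-D3(BJ)/def2-SVP in the gas phase.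

B: Now the geometry. What happens to the bond that breaks at C2?

A: The optimised structures have a C4-C2 distance of 1.50 Å at the reactant end of the path and a C4-C2 distance of 1.81 Å at the transition state. The forecast of 2.05 Å for C4-C2 is 0.24 Å longer than the calculated value.

B: And the new bond at O7?

A: The product side has a C4-O7 distance of 1.36 Å at the product end of the path, and the saddle point has a C4-O7 distance of 1.54 Å at the transition state. The forecast of 1.95 Å for C4-O7 is 0.41 Å longer than the calculated value.

B: What of the bond that C3 gives up?

A: That one goes from a C3-O7 distance of 1.41 Å at the reactant end of the path to a C3-O7 distance of 2.07 Å at the transition state.

B: Which motion carries the saddle point over?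

A: The structure has a single imaginary frequency of 543i cm-1. C4-C2 makes up 78% of the stretching of the three forming and breaking bonds in the imaginary mode, C4-O7 makes up 10% of the stretching of the three forming and breaking bonds in the imaginary mode, and C3-O7 makes up 12% of the stretching of the three forming and breaking bonds in the imaginary mode.

B: How far has each bond come at that point?

A: Here the bond orders are of Wiberg's kind, in the IAO basis and the charges are IAO charges. The calculation has a C4-O7 bond order of 0.73 at the transition state, a C4-C2 bond order of 0.54 and a C3-O7 bond order of 0.30. Beside them stands a C3-C2 bond order of 1.36. C4-O7 stands at 70% of its change in bond order, and C4-C2 stands at 47% of its change in bond order. C4-O7 thus leads by more than the forecaster expected when it pictured the two as about equally made. C3-O7 stands at 69% of its change in bond order, and the three forming and breaking bonds have made 62% of their change in bond order on average.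

B: How do the bonds stand against each other?

A: At the transition state, C4-O7 is further along than C4-C2, and at the transition state, C4-O7 and C3-O7 are about equally far along. Along the path the bonds change in one stage, and along the path C4-O7 changes before C4-C2.

B: And the position of the saddle point on the path?

A: The blind forecast that the transition state would be central does not hold: the saddle point is late.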